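What is actually on the page? The reaction as drawn is `C[S@:8](=[O:7])[S:5][CH2:6]c1ccccc1>>C[S:8][OH:7].c1ccc([CH:6]=[S:5])cc1`. S8 carries a methyl group and the oxygen O7, S5 joins S8 to C6, and C6 carries a phenyl ring and the hydrogen H6. Which bonds must change? H6-O7 forms, H6-C6 breaks and S5-S8 breaks. In the drawn products, C6-S5 rises to a double bond and S8-O7 drops to a single bond. The step drawn here, read from left to right, is a syn elimination of a thiosulfinate over five centres, giving a thiocarbonyl compound and a sulfenic acid. At the transition state the reacting atoms form a ring of five atoms: H6, C6, S5, S8 and O7.

What could be said before any energy is known? From the structures one would expect a benzylic hydrogen to be activated and a sulfur-sulfur bond to be weak. The barrier should then sit below those of sulfoxide eliminations and still above trivial values. For the overall step, the forecaster thought the new carbon-sulfur pi bond a weak one. The forecaster reasoned that the strong H6-O7 bond would be set against the loss of the benzylic H6-C6 bond. With two fragments made from one, the step was expected to be uphill.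

How high is the climb, then? What follows is electronic energy at ωB97M-V/def2-TZVP on geometries from B3LYP-D3(BJ)/def2-SVP in the gas phase wherever nothing else is named, with each barrier counted from the reactant at its lowest located minimum. The calculation gives a barrier of 25.9 kcal/mol in electronic energy above the reactant at its lowest located minimum at ωB97M-V/def2-TZVP//B3LYP-D3(BJ)/def2-SVP in the gas phase. The blind forecast of 26.0 kcal/mol for the barrier in electronic energy above the reactant at its lowest located minimum at ωB97M-V/def2-TZVP//B3LYP-D3(BJ)/def2-SVP in the gas phase was 0.1 kcal/mol too high, which counts as a hit.

Is there another place to count from? The path's own end offers one, with a barrier of 25.9 kcal/mol in electronic energy above the minimum at the reactant end of the path at ωB97M-V/def2-TZVP//B3LYP-D3(BJ)/def2-SVP in the gas phase.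

What does the choice of method do to the number? On the geometries optimised at B3LYP-D3(BJ)/def2-SVP, the saddle point's and those of the minima on both sides, the barrier in electronic energy above the reactant at its lowest located minimum in the gas phase comes to 15.1 kcal/mol at B3LYP-D3(BJ)/def2-SVP, 18.4 kcal/mol at B3LYP/6-31G(d), 20.5 kcal/mol at M06-2X/6-31G(d), 24.0 kcal/mol at M06-2X/def2-TZVP and 25.9 kcal/mol at ωB97M-V/def2-TZVP. Step by step, going from B3LYP-D3(BJ)/def2-SVP to B3LYP/6-31G(d)//B3LYP-D3(BJ)/def2-SVP, in electronic energy in the gas phase, raises the barrier, counted from the reactant at its lowest located minimum, by 3.3 kcal/mol. Likewise, going from B3LYP-D3(BJ)/def2-SVP to M06-2X/6-31G(d)//B3LYP-D3(BJ)/def2-SVP, in electronic energy in the gas phase, raises the barrier, counted from the reactant at its lowest located minimum, by 5.4 kcal/mol. And again, going from B3LYP-D3(BJ)/def2-SVP to M06-2X/def2-TZVP//B3LYP-D3(BJ)/def2-SVP, in electronic energy in the gas phase, raises the barrier, counted from the reactant at its lowest located minimum, by 8.9 kcal/mol.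

Does a continuum medium move it? Going from the gas phase to a conductor-like polarizable continuum model of acetonitrile at B3LYP-D3(BJ)/def2-SVP, in electronic energy, moves the barrier, counted from the reactant at its lowest located minimum, by 0.4 kcal/mol, which counts as about the same, and going from the gas phase to the SMD (solvation model based on density) continuum model of acetonitrile at B3LYP-D3(BJ)/def2-SVP, in electronic energy, moves the barrier, counted from the reactant at its lowest located minimum, by 0.2 kcal/mol, which counts as about the same. For the other solvent, going from the gas phase to a conductor-like polarizable continuum model of toluene at B3LYP-D3(BJ)/def2-SVP, in electronic energy, moves the barrier, counted from the reactant at its lowest located minimum, by 0.2 kcal/mol, which counts as about the same, and going from the gas phase to the SMD (solvation model based on density) continuum model of toluene at B3LYP-D3(BJ)/def2-SVP, in electronic energy, moves the barrier, counted from the reactant at its lowest located minimum, by 0.2 kcal/mol, which counts as about the same.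

Where does the step lead? The path closes with a 15.2 kcal/mol reaction energy in electronic energy between the minima at the two ends of the path at ωB97M-V/def2-TZVP//B3LYP-D3(BJ)/def2-SVP in the gas phase. The step shows a 4.4 kcal/mol reaction energy in electronic energy between the minima at the two ends of the path at B3LYP-D3(BJ)/def2-SVP in the gas phase. The calculation also has an 18.7 kcal/mol reaction energy in electronic energy between the separate, relaxed molecules of the two sides at ωB97M-V/def2-TZVP//B3LYP-D3(BJ)/def2-SVP in the gas phase. The blind forecast of 12.0 kcal/mol for the reaction energy in electronic energy between the separate, relaxed molecules of the two sides at ωB97M-V/def2-TZVP//B3LYP-D3(BJ)/def2-SVP in the gas phase was 6.7 kcal/mol too low.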